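In the step `c1cncc([C:6](/[CH:7]=[CH:5]\[CH3:4])=[O:1])c1>>c1cncc(/[C:6](=[CH:7]/[CH:5]=[CH2:4])[OH:1])c1`, which bonds change, and what barrier does the step have? H4-O1 has to form and H4-C4 has to break. The step drawn here, read from left to right, is a [1,5] sigmatropic shift of hydrogen from a methyl group, cis to the carbonyl group, to the oxygen of an enone or enal, giving a dienol. The reactant `[CH3:4]/[CH:5]=[CH:7]\[C:6](=[O:1])c1cccnc1` is an open-chain ketone. Its carbonyl carbon C6 carries O1 by a double bond, C7 by a single bond, and a pyridine ring bonded through a ring carbon that is separated from the ring nitrogen by one carbon. C7 and C5 share the carbon-carbon double bond of the enone, and each bears one hydrogen. C5 also bears the methyl carbon C4, and H4 is one of the three hydrogens on C4. The chain between the two ends of the shift runs C4, C5, C7, C6, O1. In the product `[CH2:4]=[CH:5]/[CH:7]=[C:6](\[OH:1])c1cccnc1`, O1 bears the former H4 as a hydroxyl group on C6. C4-C5 rises to a double bond and C7-C6 rises to a double bond, leaving C4 a methylene end. C5-C7 drops to a single bond and C6-O1 drops to a single bond. Both barriers are electronic energies in the gas phase, counted from the reactant at its lowest located minimum, on geometries from B3LYP-D3(BJ)/def2-SVP. Between B3LYP-D3(BJ)/def2-SVP and ωB97M-V/def2-TZVP this step's barrier moves by +3.1 kcal/mol: from 27.9 kcal/mol to 31.0 kcal/mol. The median move among 225 steps of its class computed alike is +2.9 kcal/mol; eight of ten of those steps lie between +2.1 kcal/mol and +3.7 kcal/mol: this step lies inside that span. In eight of ten or more of these steps the class's median, added to the barrier at B3LYP-D3(BJ)/def2-SVP, gave the barrier at ωB97M-V/def2-TZVP to within 0.8 kcal/mol: on a next step of the class computed alike allow for that much. If nothing is added, this step's barrier at B3LYP-D3(BJ)/def2-SVP is 3.1 kcal/mol off the one at ωB97M-V/def2-TZVP; the class's median added gives a sum of 30.8 kcal/mol, 0.2 kcal/mol away: within the allowance. The 225 steps counted do not include this step.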